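Bonds to make and break in `C=C/[CH:4]=[CH:8]\[CH:5]=[CH:1]/[CH2:6]C(=O)N(C)C>>C=C[CH2:4]/[CH:8]=[CH:5]\[CH:1]=[CH:6]\C(=O)N(C)C`: H6-C4 has to form and H6-C6 has to break. As drawn, from left to right, this step is a [1,5]-sigmatropic hydrogen shift.

The reactant is an open chain with no ring anywhere. At one end stands the dimethylamide group, whose carbonyl carbon is joined to C6. C6 is a methylene carbon, and H6 is one of its two hydrogens. From C6 the chain runs on through C1, C5 and C8 to C4, and C4 carries a vinyl group that closes off the other end. The double bonds are drawn at C1-C5 and C8-C4, with a single bond at C5-C8; counting the vinyl group, that makes three carbon-carbon double bonds in an alternating row, a conjugated triene. Both C1-C5 and C8-C4 are drawn cis.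

H6 goes from C6 to C4, so the hydrogen passes along the five carbons C6, C1, C5, C8 and C4. In the same step, C6-C1 rises to a double bond, C5-C8 rises to a double bond, C1-C5 drops to a single bond and C8-C4 drops to a single bond. In the transition state, the amide carbonyl group is s-cis to the forming C6-C1 double bond. The product is an open chain too: C4 is now the methylene carbon, between the vinyl group and C8, and C6 bears one hydrogen and the dimethylamide group. The new C5-C8 double bond is drawn cis, and the new C6-C1 double bond is drawn trans, with the carbonyl carbon opposite C5.

Electronic energies in the gas phase, barriers from the reactant at its lowest located minimum; both levels on geometries from B3LYP-D3(BJ)/def2-SVP. This step's barrier reads 36.5 kcal/mol at B3LYP-D3(BJ)/def2-SVP and 39.0 kcal/mol at ωB97M-V/def2-TZVP, a move by +2.5 kcal/mol. Over 502 steps of the class, computed alike, that change has a median of +3.3 kcal/mol; its middle eight tenths run from +0.8 kcal/mol to +4.5 kcal/mol: this step lies inside that span. A next step of this class computed alike: its barrier at B3LYP-D3(BJ)/def2-SVP plus the class's median, give or take 2.5 kcal/mol, is what to expect at ωB97M-V/def2-TZVP: it held in eight of ten or more of these steps. On this step itself 36.5 kcal/mol with the median added gives 39.8 kcal/mol, 0.8 kcal/mol from the 39.0 kcal/mol at ωB97M-V/def2-TZVP: within that allowance.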